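How far can the median of a class stand in for one reaction that belongs to it? We put a case on the board and walk through it slowly.

The reactant is `Cc1cc(C)c(O)[nH]1`, and with labels on the reacting atoms it reads `C[c:4]1[cH:9][c:8](C)[nH][c:5]1O`. We see a ring of five atoms: the nitrogen, C5, C4, C9 and C8. C5 bears the hydroxyl group, C4 and C8 bear a methyl group apiece, and C9 bears a hydrogen. C5 and C8 are the two carbons next to the nitrogen, one on either side of it, and in the reactant they are not joined. The product is `C[C:4]1=[CH:9][C:8]2(C)N[C:5]12O`. Here the C5-C8 bond forms, right across the ring. The nitrogen now sits in a small ring with C5 and C8, and the four carbons C5, C4, C9 and C8 make a second ring fused to it along the new bond. In the product drawing C4 and C9 are joined by a double bond, while C5 and C8 have single bonds only. Nothing leaves the molecule and nothing comes in; the atoms stay the same and the connections are redrawn.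

How close do C5 and C8 have to come, and what does it cost? For the cost we need a convention, and ours is this: what follows is electronic energy at ωB97M-V/def2-TZVP on geometries from B3LYP-D3(BJ)/def2-SVP in the gas phase wherever nothing else is named, with each barrier counted from the minimum at the reactant end of the path. For the climb to the saddle point, our calculation returns a 96.3 kcal/mol barrier in electronic energy above the minimum at the reactant end of the path at ωB97M-V/def2-TZVP//B3LYP-D3(BJ)/def2-SVP in the gas phase. Beyond the saddle point lies the bicyclic product, and the calculation finds a reaction energy of 69.0 kcal/mol in electronic energy between the minima at the two ends of the path at ωB97M-V/def2-TZVP//B3LYP-D3(BJ)/def2-SVP in the gas phase.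

Now we step back from the single case. Which reactions count as its relatives, and by what?

The class is defined by the bonds that form and change their bond order (C5-C8 forms, and C5-C4 and C4-C9 and C8-C9 change their bond order), by one reactant molecule and by the RGD1 data set, computed anew at B3LYP-D3(BJ)/def2-SVP; nothing else is shared by rule. The numbers of the class are counted over the 37 reactions of this class from the RGD1 data set that we have computed anew, each with a path of our own that joins its two ends.

Across that set we have a median barrier of the class of 84.2 kcal/mol in electronic energy above the minimum at the reactant end of the path. The spread around this anchor is marked at one end by a 10th-percentile barrier of the class of 80.1 kcal/mol. At the other end stands a 90th-percentile barrier of the class of 96.4 kcal/mol.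

What does the card say when our reaction is taken out of the count? In the comparison with the computed value, the class card's estimate of 83.5 kcal/mol for the barrier in electronic energy above the minimum at the reactant end of the path at ωB97M-V/def2-TZVP//B3LYP-D3(BJ)/def2-SVP in the gas phase, made without this reaction, came out 12.8 kcal/mol too low. For scale, the same test run through the set yields a mean absolute error of 6.6 kcal/mol for the card's own estimate of the barrier in electronic energy (the median of the other members), each member left out in turn.

That leaves the geometry of the closing bond. At what distance do the two carbons meet the saddle point among the relatives? The set shows a median C5-C8 length of 1.88 Å at the transition states of the class, framed by a 10th-percentile C5-C8 length of 1.85 Å and a 90th-percentile C5-C8 length of 1.94 Å. For our own reaction, the class card's estimate of 1.88 Å for C5-C8 at the transition state, made without this reaction, came out 0.03 Å too short. The optimised saddle point of our case has C5-C8 measuring 1.91 Å at the transition state.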